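`[CH:1]1([N:7]([C:2](=[O:6])[c:3]2c(C)nn(-c3ccccc3)[c:5]2NS(=O)(=O)c2ccc(C)cc2)[CH3:4])CCCCC1`

A: A central pyrazole ring carries a phenyl ring on one nitrogen, and at C5 an amino link to a sulfonyl group that leads to a methyl-bearing benzene ring. At C3 it holds the amide carbon C2, and the amide nitrogen N7 bears a cyclohexane ring through C1.

B: Here it is: `[CH:1]1([N:7]([C:2](=[O:6])[c:3]2c(C)nn(-c3ccccc3)[c:5]2NS(=O)(=O)c2ccc(C)cc2)[CH3:4])CCCCC1`

A: The moving part is C2-N7, with O6 on C2 and the methyl C4 on N7. No bond forms or breaks: this is a turn around the carbon-nitrogen bond of a tertiary amide.

B: Which method gave the numbers?

A: The origin of the coordinates and energies is a neural network potential named OrbMol v2.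

B: The forecaster, given only the drawing and the motion, saw a tertiary amide whose acyl carbon carried a pyrazole occupied on both flanks, and reasoned that the ring sat strongly twisted from the amide plane, with some donation into the carbonyl left over. The sulfonamide hydrogen probably bonded to O6, which was thought to raise the barrier a little, while the cyclohexyl group on N7 added strain to the starting form and lowered it. An isolated molecule offered nothing to stabilise the polar planar form, and on balance the forecaster placed the barrier at or slightly above that of aromatic tertiary amides. The swap pushed the branched C1 from beside the small oxygen toward the ring, which was judged to cost some energy, softened by the ring standing perpendicular. At the transition state the forecaster had the nitrogen lone pair leave conjugation and the nitrogen pyramidalise, stretching C2-N7 toward a single-bond value.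

A: What did the calculation find? C1 and C4 trade places: C1 is on the side of O6 in the form it leaves, C4 in the form it reaches.

B: Counting starts at the starting minimum, in gas-phase electronic energy, unless said otherwise.

A: The profile climbs a 13.8 kcal/mol barrier in electronic energy. The path started from a single initial conformer.

B: The same step carries a free energy barrier of 12.8 kcal/mol at 298 K (Grimme's treatment of low modes). The guess for the barrier in electronic energy, 15.5 kcal/mol, was 1.7 kcal/mol too high.

A: The profile also holds a return barrier of 9.4 kcal/mol in electronic energy. Counted from the start, the final form is 4.4 kcal/mol higher in electronic energy. The guess of 1.0 kcal/mol for the end minus the start in electronic energy came out 3.4 kcal/mol too low. The free energy of the step at 298 K comes to 4.3 kcal/mol.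

B: What happens at the axis? C2-N7 measures 1.43 Å at the saddle, against 1.36 Å in the form it leaves and 1.37 Å in the form it reaches. The guess for the axis at the transition state, 1.45 Å, proved 0.02 Å too long.

A: And around it? At the saddle point both groups on N7 lean toward O6, one on each face of the carbonyl plane. The torsion angle O6-C2-N7-C4 is about 150° in the form it leaves, 63° in the transition structure and about 0° in the form it reaches. The torsion O6-C2-N7-C1 is about -5° in the form it leaves, -66° in the transition state and about -145° in the form it reaches. The angle sum at N7 is 357° in the form it leaves, about 335° at the saddle point and 351° in the form it reaches. At the transition state C2-O6 reads 1.22 Å; it is 1.23 Å in the form it leaves and 1.23 Å in the form it reaches.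

B: And beyond the amide? The group joined through C3-C2 turns as well. The departure from flat about C3-C2 is about 30° in the form it leaves, about 5° at the transition state and about 25° in the form it reaches. The pyrazole thus lies closer to flat than the strongly twisted, perpendicular ring that the forecaster expected.

A: What was the method trained on?

B: The potential stands in for ωB97M-V in def2-TZVPD.

A: And the route over the top?

B: Just one of the two paths over the top was computed.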